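What has to be made and broken in `C[C:9](=[CH2:6])[C:7](F)=[CH2:4].CC(C)OC[CH:5]=[O:8]>>CC(C)OC[C@@H:5]1[CH2:6][C:9](C)=[C:7](F)[CH2:4][O:8]1`? C6-C5 and C4-O8 are the two bonds that form, and the ring they close holds six atoms: O8, C5, C6, C9, C7 and C4. C5-O8 drops to a single bond. C6-C9 drops to a single bond, C7-C4 drops to a single bond, and C9-C7 rises to a double bond. C7 carries the fluorine and C9 the methyl group on both sides of the arrow. As drawn, from left to right, this step is a hetero-Diels-Alder reaction of a diene with a heterodienophile.

One saddle point stands between these two ends, but which number is its barrier? What kind of energy is meant, and from which starting point is it counted? Before any figure, a convention has to stand: unless something else is named, barriers are counted from the separated molecules and given in electronic energy, in the gas phase, at ωB97M-V/def2-TZVP//B3LYP-D3(BJ)/def2-SVP. On that convention, the calculation gives a 26.2 kcal/mol barrier in electronic energy above the separated molecules at ωB97M-V/def2-TZVP//B3LYP-D3(BJ)/def2-SVP in the gas phase.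

What does zero-point energy change? The computed figure is a 27.6 kcal/mol barrier in electronic energy with zero-point energy above the separated molecules at ωB97M-V/def2-TZVP//B3LYP-D3(BJ)/def2-SVP in the gas phase. Next, what is the enthalpy of activation? It is the heat taken up in going from the starting molecules to the transition state at constant pressure. For this step the calculation reports a 27.1 kcal/mol barrier in enthalpy above the separated molecules at ωB97M-V/def2-TZVP//B3LYP-D3(BJ)/def2-SVP in the gas phase. And free energy? The computed figure here is a 40.0 kcal/mol barrier in free energy (harmonic, 1 atm) above the separated molecules at ωB97M-V/def2-TZVP//B3LYP-D3(BJ)/def2-SVP in the gas phase. How much hangs on the treatment of the low modes? That treatment brings a 41.0 kcal/mol barrier in free energy (low modes after Grimme, 1 atm) above the separated molecules at ωB97M-V/def2-TZVP//B3LYP-D3(BJ)/def2-SVP in the gas phase. What of the standard state? Taken at the other standard state, the two treatments yield a 38.1 kcal/mol barrier in free energy (harmonic, 1 M) above the separated molecules at ωB97M-V/def2-TZVP//B3LYP-D3(BJ)/def2-SVP in the gas phase and a 39.1 kcal/mol barrier in free energy (low modes after Grimme, 1 M) above the separated molecules at ωB97M-V/def2-TZVP//B3LYP-D3(BJ)/def2-SVP in the gas phase.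

A sceptic also asks where the count begins. The two molecules can meet in a complex, and from that zero the step has a 29.6 kcal/mol barrier in electronic energy above the complex of the two partners at ωB97M-V/def2-TZVP//B3LYP-D3(BJ)/def2-SVP in the gas phase. The free energy with its low modes after Grimme, from that zero, comes to a 31.8 kcal/mol barrier in free energy (low modes after Grimme, 1 atm) above the complex of the two partners at ωB97M-V/def2-TZVP//B3LYP-D3(BJ)/def2-SVP in the gas phase. How far apart do the two zeros lie? Counted from the complex of the two partners the barrier in electronic energy at B3LYP-D3(BJ)/def2-SVP in the gas phase is 5.0 kcal/mol higher than counted from the separated molecules. One caution: in a basis of this size each partner borrows the other's basis functions once the two are close, which lowers the complex and the transition state by a few kcal/mol against the separated molecules (basis-set superposition).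

Where does the step lead? The ring closes in `CC1=C(F)CO[C@H](COC(C)C)C1`. The path shows a -24.0 kcal/mol reaction energy in electronic energy between the minima at the two ends of the path at B3LYP-D3(BJ)/def2-SVP in the gas phase. The path also shows a -25.3 kcal/mol reaction energy in electronic energy between the minima at the two ends of the path at ωB97M-V/def2-TZVP//B3LYP-D3(BJ)/def2-SVP in the gas phase. The path computed for this step runs through the exo saddle point.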